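What has to happen in `C=[CH2:8].C=[C:4](N)[NH2:6]>>C=[CH:8][C:4](=C)N.[NH3:6]`, and how much does the barrier of such a step depend on the kind of calculation?

C4-C8 and N6-H8 have to be made, C8-H8 and C4-N6 have to be broken. In this step, as in every member of its class, a carbon-carbon bond forms, a hydrogen-nitrogen bond forms, a carbon-hydrogen bond breaks and a carbon-nitrogen bond breaks; the members are steps that start from two molecules, all from a public data set and recomputed here. Membership goes by the changing bonds and by which of them share an atom, not by what else the molecules bear; the largest member has 10 non-hydrogen atoms.

Take the two molecules one at a time. One is ethene, `C=[CH2:8]`: two carbons joined by a double bond, each with two hydrogens, and here C8 is the reacting carbon and H8 the hydrogen it gives up. The other, `C=[C:4](N)[NH2:6]`, is an ethene with two amino groups on the same carbon: C4 carries a double bond to a methylene end and two nitrogens, and N6 is the nitrogen that leaves it. C4 and N6 belong to this one molecule, C8 and H8 to ethene, so each new bond runs between the two molecules. At the saddle point the reacting atoms C4, C8, H8 and N6 form a ring of four atoms. What is new in `C=[CH:8][C:4](=C)N` is the C4-C8 bond: C4 now bears C8, its methylene double bond and the other amino group, and C8 bears C4 and one hydrogen beside its own double bond. The second product is ammonia, `[NH3:6]`, in which N6 bears the former H8.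

Gas phase, electronic energies, barriers from the separated molecules; the geometries come from B3LYP-D3(BJ)/def2-SVP. From B3LYP-D3(BJ)/def2-SVP to ωB97M-V/def2-TZVP this step's barrier goes from 78.0 kcal/mol to 81.5 kcal/mol: by +3.5 kcal/mol. For that change the class's median is +4.6 kcal/mol over 130 steps computed alike; eight of ten lie between +3.1 kcal/mol and +6.4 kcal/mol; this step lies inside that span. To estimate the barrier at ωB97M-V/def2-TZVP of a next step computed alike, take its barrier at B3LYP-D3(BJ)/def2-SVP, add the median of the class and keep 1.8 kcal/mol as allowance; eight of ten or more of the counted steps lay inside. With nothing added this step's barriers at B3LYP-D3(BJ)/def2-SVP and at ωB97M-V/def2-TZVP lie 3.5 kcal/mol apart; adding the median gives 82.6 kcal/mol and leaves 1.1 kcal/mol: within the allowance. This step is one of the 130 steps counted.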